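The forecaster's first thought on seeing the structures was an ene-like group transfer. It pictured one carbon attacking another while a hydrogen moved from nitrogen to nitrogen. Before I retell the rest, the bookkeeping as drawn. The whole reaction is `O=[C:7]=[NH:4].C=[C:9]=[N:5][NH2:6]>>[H]/[N:6]=[N:5]/[C:9](=C)[C:7](=O)[NH2:4]`, and partner A is `[NH:4]=[C:7]=O`, which bears N4 and C7, and partner B is `C=[C:9]=[N:5][NH2:6]`, which bears H6, N5, N6 and C9. Reading the labelled structures: C7-C9 forms, N4-H6 forms, and N6-H6 breaks. Two bonds form and one breaks. The reacting atoms H6, N6, N5, C9, C7 and N4 make up a ring of six atoms at the transition state. In the product the nitrogen pair is drawn as a double bond, N5-C9 and N4-C7 have dropped from double to single bonds, and the old isocyanate nitrogen is part of an amide group.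

Now the forecaster's chain of reasoning, kept short. The forecaster reasoned that C7 should be strongly electrophilic because it carries two double bonds to heteroatoms. The forecaster thought that C9 would be a good nucleophilic site, and that the lone pair on N6 could push through N5 toward it. The forecaster argued that the driving force should be large, since a carbon-carbon single bond, an amide-type N-H bond and an azo linkage would be made while a cumulated system is taken apart. From that driving force and the organised cyclic arrangement it expected an early transition state. It also expected a barrier below that of a thermal ene reaction between hydrocarbons, because both partners would be activated by their heteroatoms. For the geometry, the forecaster reasoned that the new carbon-carbon bond should still be long at the saddle point, beyond a full single bond but within bonding reach. The forecaster thought that the hydrogen transfer would trail the carbon-carbon bond formation, so that the breaking N-H bond should be only somewhat stretched and the hydrogen should still sit mostly on N6.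

On to the calculation, geometry ahead of energies. The optimised saddle point has a single imaginary frequency of 515i cm-1, and the path has a single stage. The carbon-carbon contact comes out as a C7-C9 distance of 1.95 Å at the transition state, to be set beside a C7-C9 distance of 1.53 Å at the product end of the path. On that distance, the blind forecast of 2.15 Å for C7-C9 at the transition state came out 0.20 Å too long. For the hydrogen I want the donor side next. The path starts with an N6-H6 distance of 1.03 Å at the reactant end of the path, and the saddle point shows an N6-H6 distance of 1.06 Å at the transition state. The forecast of 1.22 Å for N6-H6 came out 0.16 Å too long. On the acceptor side, N4-H6 at the transition state, 1.74 Å, is longer than N6-H6, 1.06 Å.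

How far has each bond come? A note on definitions for later: by bond order is meant the Wiberg bond order in the IAO basis, by charge the IAO charge, at B3LYP-D3(BJ)/def2-SVP. In these terms C7-C9 stands at 44% of its change in bond order at the transition state, while N4-H6 stands at 13% of its change in bond order and N6-H6 stands at 15% of its change in bond order. As for the sequence, along the path C7-C9 changes before N4-H6, and along the path N6-H6 and N4-H6 change together. The motion at the saddle point tells me what is moving there: of the stretching of the three forming and breaking bonds in the imaginary mode, C7-C9 makes up 74%. Averaging over the ring, on average the three forming and breaking bonds stand at 24% of their change in bond order at the transition state. Concerning the position of the saddle point, the blind forecast that the transition state would be early holds: the saddle point is early.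

Charge flow, for my own reference: partner A has taken up 0.25 e of charge at the transition state. The frontier orbitals go with this entry, where the gap from the HOMO of partner A to the LUMO of partner B at B3LYP-D3(BJ)/def2-SVP, 8.5 eV, is larger than the gap from the HOMO of partner B to the LUMO of partner A at B3LYP-D3(BJ)/def2-SVP, 6.6 eV.

Energies come at the end. Convention for these notes: barriers are counted from the complex of the two partners; unless something else is named they are given in electronic energy, in the gas phase, at ωB97M-V/def2-TZVP//B3LYP-D3(BJ)/def2-SVP. The decomposition of the climb is worth keeping in these notes: the 25.7 kcal/mol of electronic energy to distort partner A, the 17.6 kcal/mol of electronic energy to distort partner B and the electronic interaction energy of -26.6 kcal/mol between them add up to the barrier of 16.7 kcal/mol in electronic energy above the separated molecules at B3LYP-D3(BJ)/def2-SVP in the gas phase. Between the two fragments, the electronic distortion energy of partner A at B3LYP-D3(BJ)/def2-SVP in the gas phase, 25.7 kcal/mol, is larger than that of partner B, 17.6 kcal/mol. Over the whole step the calculation has a reaction energy in electronic energy between the minima at the two ends of the path at ωB97M-V/def2-TZVP//B3LYP-D3(BJ)/def2-SVP in the gas phase that comes to -20.2 kcal/mol. The number to remember for the climb itself is a barrier of 29.5 kcal/mol in electronic energy above the complex of the two partners at ωB97M-V/def2-TZVP//B3LYP-D3(BJ)/def2-SVP in the gas phase. For the height, the blind forecast of 18.0 kcal/mol for the barrier in electronic energy above the complex of the two partners at ωB97M-V/def2-TZVP//B3LYP-D3(BJ)/def2-SVP in the gas phase came out 11.5 kcal/mol too low.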